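At the triple bond of the alkyne `CC(C)(C(F)(F)F)[C:8]#[CH:1]`, C1 carries a single hydrogen, and C8 carries a carbon that bears two methyl groups and a trifluoromethyl group. The other reactant is boron trichloride, `Cl[B:6](Cl)[Cl:4]`, in which B6 carries three chlorine atoms, one of them labelled Cl4. The two combine into one molecule, the alkenyl borane `CC(C)(C(F)(F)F)/[C:8](=[CH:1]/[Cl:4])[B:6](Cl)Cl`.

The step drawn here, read from left to right, is a haloboration of an alkyne, boron and the halogen adding to one side over four centres.

The new bonds on the product side are C8-B6 and C1-Cl4. The bond that is gone is B6-Cl4, and Cl4 passes from boron to C1. Between the two carbons, C8-C1 is drawn as a triple bond in the alkyne and as a double bond in the product. In the product, C8 is an alkene carbon with three neighbours: C1, B6 and the carbon with the two methyl groups and the trifluoromethyl group. C1 has Cl4 and its hydrogen as neighbours beside C8. B6 has three neighbours as well, C8 and two chlorine atoms. The double bond as drawn has Cl4 and B6 on the same side, with the hydrogen on C1 on the same side as the carbon that carries the trifluoromethyl group.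

By reaction energy is meant the difference between the separate, relaxed molecules of the two sides; electronic energies in the gas phase are used throughout; one set of geometries, optimised at B3LYP-D3(BJ)/def2-SVP, serves both levels. For this step the calculation gives a reaction energy of -14.3 kcal/mol at M06-2X/def2-TZVP and of -15.6 kcal/mol at ωB97M-V/def2-TZVP, a shift of -1.3 kcal/mol. Over 62 counted steps of this class, the shift has a median of -1.2 kcal/mol, eight of ten from -1.7 kcal/mol to -0.5 kcal/mol; this step, one of those counted, lies inside that span. For a further step in this class, take 1.2 kcal/mol off its reaction energy at M06-2X/def2-TZVP to estimate the one at ωB97M-V/def2-TZVP; the margin is 0.7 kcal/mol, as far as that span reaches from the median; such a margin covers the move from one level to the other and says nothing of the error left at the second. For this step the rule yields -14.3 kcal/mol less 1.2 kcal/mol, that is -15.5 kcal/mol; at ωB97M-V/def2-TZVP the calculation gives -15.6 kcal/mol, a gap of 0.1 kcal/mol, inside the margin.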